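`c1ccc([C:6]#[N+:2][N-:5][C:7](c2cccnc2)=[CH2:4])cc1>>c1ccc([C:6]2=[N:2][N:5]=[C:7](c3cccnc3)[CH2:4]2)cc1`

`FC(F)(F)[C:7](=[CH2:4])[N-:5][N+:2]#[C:6]c1ccccc1>>FC(F)(F)[C:7]1=[N:5][N:2]=[C:6](c2ccccc2)[CH2:4]1`

One class holds both reactions shown: taken from left to right as drawn, either one is a 1,5-electrocyclisation of an N-vinyl nitrile imine.

In the 3-pyridyl member and the trifluoromethyl member alike, the reacting atoms are the same chain of five, C6, N2, N5, C7 and C4, with a phenyl ring on C6. On the left-hand side of each reaction this chain is open. There, C6 is triple-bonded to N2, which carries a formal positive charge, while N5 carries a formal negative charge and is singly bonded to N2 and to C7. C7 is double-bonded to the methylene carbon C4. The right-hand side of each reaction is a neutral five-membered ring holding two adjacent nitrogen atoms. The new bond on that side is C6-C4, which closes the ring. No pair of atoms bonded on the left-hand side comes apart. C6-N2, triple on the left-hand side, is double on the right-hand side. N5-C7 rises to a double bond, and C7-C4 drops to a single bond. The formal charges on N2 and N5 are gone from the right-hand side. The one group changed from member to member is the substituent on C7: a 3-pyridyl ring in the one, a trifluoromethyl group in the other. On both sides of each reaction it stands on C7, an atom whose bonds change, and next to C4, one end of the new bond.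

Both reaction energies are defined alike: the difference between the reactant and the product, each at its lowest located minimum, with the left-hand side subtracted; the structures of reactants and products were optimised once, in the gas phase, and both media use them; only the medium changes; the reaction energies stay electronic and at B3LYP-D3(BJ)/def2-SVP; lower means more negative or less positive, and a lower member is named only where the two differ by more than 1.0 kcal/mol. The 3-pyridyl member's reaction energy in the gas phase amounts to -41.9 kcal/mol, the trifluoromethyl member's to -36.4 kcal/mol: a difference of 5.5 kcal/mol, and the 3-pyridyl member lies lower. In a conductor-like polarizable continuum model of acetonitrile the 3-pyridyl member shows a reaction energy of -45.1 kcal/mol, the trifluoromethyl member one of -40.6 kcal/mol; the 3-pyridyl member's reaction energy is the lower of the two, by 4.5 kcal/mol. On paper, the trifluoromethyl member's reaction forwards and the 3-pyridyl member's backwards add up to an exchange, whose energy is the trifluoromethyl member's reaction energy less the 3-pyridyl member's. Putting the conductor-like model of acetonitrile in place of the gas phase shifts the 3-pyridyl member's reaction energy by -3.2 kcal/mol and the trifluoromethyl member's by -4.2 kcal/mol; the difference was +5.5 kcal/mol and becomes +4.5 kcal/mol: a change of 1.0 kcal/mol. From 59 reactions of this class 86 pairs were formed and counted: signs aside, the median is 3.5 kcal/mol for a reaction energy's shift and 0.5 kcal/mol for a difference's change, and 1.0 kcal/mol bounds the change in eight pairs out of ten; a lower member is named in the gas phase in 54 pairs; in the conductor-like model of acetonitrile that member stays lower in 44, gives way in none, and the call is too close in 10; this pair was itself counted. If the pair is a new one of this class, take the difference as it stands in the gas phase and use that value in the conductor-like model of acetonitrile: eight pairs out of ten stay within 1.0 kcal/mol; the lower member stays the lower in 44 of 54 pairs that can be ranked; single reaction energies are shifted at least twice as much, 3.5 kcal/mol against 0.5 kcal/mol in the median; the accuracy of the continuum model is not what these counts test. The rule, applied to this pair, misses by 1.0 kcal/mol, within the 1.0 kcal/mol allowed; the 3-pyridyl member stays the lower member, in the gas phase and in the conductor-like model of acetonitrile.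

How often such an estimate holds was counted on some computed cases of the class; for further cases it may hold less often.

On the same geometries the more reliable ωB97M-V/def2-TZVP gives gas-phase reaction energies of -52.4 kcal/mol for the 3-pyridyl member and -48.3 kcal/mol for the trifluoromethyl member.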